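How close do the two reacting carbons stand at the transition state of this step, and what does reaching that point cost?

The reaction as drawn is `O=S(N(C)C)(c1c[c:6]c(OC[CH:9]=[CH2:3])c(c1)NC(=O)c1nn[nH]n1)=O>>C1[CH:9][CH2:3][c:6]2cc(cc(c2O1)NC(c1n[nH]nn1)=O)S(=O)(=O)N(C)C`. The reaction is a six-membered ring closure by an aryl radical onto an allyl group.

Which bonds have to change? C6 carries the unpaired electron in the reactant, and C3 is the terminal methylene carbon of the allyl group. The C3-C6 bond forms, and C3-C9 becomes a single bond. In the product the radical centre stands on C9, inside the new ring, which also holds the ether oxygen.

What stands around the reacting atoms? C6 is a carbon of the benzene ring, flanked by a ring carbon with one hydrogen and by the ring carbon that bears the oxygen of the allyl ether. C9 carries one hydrogen and links C3 to the methylene group on that oxygen. The neighbouring ring carbon carries the amide nitrogen with its tetrazole ring, and the dimethylsulfonamide group stands on the benzene ring as well.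

How far apart are C3 and C6 at the transition state, and how much has the double bond changed there? The computed structure shows C3-C6 at 2.32 Å in the transition structure and a C3-C9 distance of 1.34 Å at the saddle. The drawn double bond appears as a C3-C9 distance of 1.32 Å at the path's reactant end. The two drawn single bonds appear as a C3-C6 distance of 1.51 Å at the path's end and a C3-C9 distance of 1.48 Å at the end of the path.

How high is that point? Here the scale is gas-phase free energy (low modes after Grimme, 1 atm and 298 K), from the starting minimum. OrbMol v2 (a neural network potential) yielded both energies and geometries. The step faces an 8.0 kcal/mol barrier. The path was followed from one starting conformer.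

And where does the step finish? The calculation shows a -37.7 kcal/mol reaction energy from start to end of the path. The potential stands in for ωB97M-V/def2-TZVPD.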